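`C/[C:5](C1CC1)=[S+:6]\[O-:7].c1coc([C:3]#[CH:2])n1`

Five atoms make up the ring in which the bonds change: C5, S6, O7, C3 and C2. Three of them belong to one reactant, `C/[C:5](C1CC1)=[S+:6]\[O-:7]`, and two to the other, `c1coc([C:3]#[CH:2])n1`. In the first reactant, C5 is doubly bonded to S6, which carries a formal positive charge, and S6 is singly bonded to O7, which carries a formal negative charge. C5 also bears a methyl group and a cyclopropyl group. As drawn, the cyclopropyl group stands trans to O7 across the double bond, and the methyl group stands cis to it. In the second reactant, a triple bond joins C2 and C3. C2 is the terminal carbon and carries one hydrogen. C3 carries an oxazole ring, attached through the ring carbon that lies between the ring oxygen and the ring nitrogen.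

In one step, C5-C2 forms and O7-C3 forms. C5-S6 drops to a single bond, and C2-C3 drops to a double bond. The product, `C[C@:5]1(C2CC2)[S:6][O:7][C:3](c2ncco2)=[CH:2]1`, has a five-membered ring that runs from C5 through S6, O7, C3 and C2 back to C5, and it carries no formal charges. C5 is now a saturated ring carbon with four different substituents: the methyl group, the cyclopropyl group, S6 and C2. It is a stereocentre, drawn with one configuration. The oxazole ring stays on C3, which is also bonded to O7 in the product, and the hydrogen stays on C2. The methyl and cyclopropyl groups therefore end up on the ring carbon bonded to sulfur, and the oxazole ring ends up on the ring carbon bonded to oxygen.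

As drawn, this reaction is a 1,3-dipolar cycloaddition of a sulfine (a thiocarbonyl oxide) to an alkyne; a card of that class is counted over 43 such reactions that we have computed ourselves, each with a path that joins its two ends; all of them are computed here along the path that bonds the substituted carbon of the alkyne to the oxygen end of the dipole, and vary in the group trans to the oxygen on the thiocarbonyl S-oxide's methyl-bearing carbon and in the group on the triple bond. At ωB97M-V/def2-TZVP//B3LYP-D3(BJ)/def2-SVP in the gas phase, all energies are electronic; a barrier counts from the separated molecules. The card's barriers have a median of 21.2 kcal/mol; eight of ten lie between 18.5 kcal/mol and 23.8 kcal/mol. With each member left out in turn, the median of the others misses its barrier by 1.7 kcal/mol on the mean and comes within two kcal/mol for 60% of them. Made without this reaction, the estimate is 21.0 kcal/mol. The calculation gives a barrier of 22.9 kcal/mol. Against the card's middle eight tenths this barrier lies inside the span. The estimate is 1.9 kcal/mol too low; this miss is about as large as the card's mean error, 1.7 kcal/mol. At the saddle point, C5-C2 measures 2.06 Å to 2.26 Å in eight of ten of the card's reactions, 2.13 Å by the card's estimate and 2.09 Å in the calculation; O7-C3 measures 2.08 Å to 2.44 Å in eight of ten of the card's reactions, 2.28 Å by the card's estimate and 2.34 Å in the calculation. As judged by how far its bonds have changed, the saddle point is early.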